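The propyl member: `CCC[C-:9]([C:5](C)=[CH2:6])[N+:3](C)=[CH2:2]>>CCC[C:9]1=[C:5](C)[CH2:6][CH2:2][N:3]1C`. The trimethylsilyl member: `C[Si](C)(C)[C-:9]([C:5](C)=[CH2:6])[N+:3](C)=[CH2:2]>>C[Si](C)(C)[C:9]1=[C:5](C)[CH2:6][CH2:2][N:3]1C`. Each of the two reactions drawn here, read from left to right, is a 1,5-electrocyclisation of a C-vinyl azomethine ylide.

The one change between the two structures is the group on C9: a propyl chain in the propyl member, a trimethylsilyl group in the trimethylsilyl member. Everything else is drawn alike. Each starting molecule is an open chain of five atoms: C6, C5, C9, N3 and C2. C5 carries a methyl group and a double bond to the methylene end C6. C9 carries the formal negative charge. N3 carries the formal positive charge, a methyl group and a double bond to the methylene end C2. In both reactions the two methylene ends join: C2-C6 forms, and no bond breaks. In the same step, N3-C2 drops to a single bond, C5-C6 drops to a single bond and C9-C5 rises to a double bond. The changed group stands directly on C9, an end of C9-C5. C9 is next to C5 and N3, and it is two bonds from each end of the new bond C2-C6. Both products are neutral five-membered rings of N3, C2, C6, C5 and C9, with the double bond between C9 and C5. The propyl or trimethylsilyl group stays on C9, next to the ring nitrogen, and the methyl groups stay on C5 and N3.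

Both kinds of energy are computed on one set of geometries, optimised at B3LYP-D3(BJ)/def2-SVP, with the harmonic frequencies from there; the level and the medium stay the same throughout: B3LYP-D3(BJ)/def2-SVP, in the gas phase; for either member a barrier is the height above the reactant at its lowest located minimum; at 1.0 kcal/mol or less a gap counts as too close to call; to get the zero-point-corrected energy, the harmonic vibrations' zero-point energy is added to the electronic energy. In electronic energy, the propyl member has a barrier of 8.8 kcal/mol and the trimethylsilyl member one of 9.9 kcal/mol: the propyl member has the lower barrier, by 1.1 kcal/mol. The barriers in the zero-point-corrected energy are 8.6 kcal/mol for the propyl member and 9.6 kcal/mol for the trimethylsilyl member; the gap, 1.0 kcal/mol, is too close to call. Going from electronic energy to the zero-point-corrected energy, the barrier of the propyl member moves by -0.2 kcal/mol, that of the trimethylsilyl member by -0.3 kcal/mol: the gap (the trimethylsilyl member's barrier less the propyl member's) goes from +1.1 kcal/mol to +1.0 kcal/mol and so moves by 0.1 kcal/mol. Among 141 counted pairs that 99 reactions of the class form, barriers move by 0.2 kcal/mol in the median, gaps by 0.1 kcal/mol, each taken without its sign; in eight of ten pairs the gap moves by 0.3 kcal/mol at most; where the gap is called in electronic energy, in 72 pairs, the order holds in the zero-point-corrected energy in 71, turns in none and is too close to call in 1; this pair is among those counted. When a further pair of the class is taken up, carry the gap over from electronic energy to the zero-point-corrected energy unchanged and allow 0.3 kcal/mol, which covers eight cases of ten; against a gap's 0.1 kcal/mol, a barrier's own median move is 0.2 kcal/mol: twice as much or more; none of these numbers says how accurate the harmonic treatment is. Here the gap moves by 0.1 kcal/mol, which is within the allowance of 0.3 kcal/mol; the pair's order, called in electronic energy, comes too close to call in the zero-point-corrected energy.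

How often such an estimate holds was counted on some computed cases of the class; for further cases it may hold less often.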